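The bonds to be made and broken can be read from `[C@@H]12[C@H]3N1[C@@H:6]([CH2:4]2)[C@H:3]3[OH:5]>>[H][H].[C@@H]12[C@H]([CH:3]=[O:5])N1[CH:6]=[CH:4]2`: H5-H4 forms, while C4-H4, C3-C6 and O5-H5 break. In the reactant, C6 is bonded to the ring nitrogen, to the methylene carbon C4 and to C3, which carries the hydroxyl oxygen O5. H4 stands on C4 and H5 on O5, and these two hydrogens leave as one molecule of dihydrogen. O5-C3 rises to a double bond, the aldehyde group of the product. C4-C6 rises to a double bond, in a ring of four atoms.

Where does the path between these structures pass? Its saddle point was optimised at B3LYP-D3(BJ)/def2-SVP, and so were the minima on both sides. At that saddle point the reacting atoms form a ring of six atoms: O5, H5, H4, C4, C6 and C3. Every other level here is a single point on those geometries. Two questions stay open: how high is the saddle point, and how far does the number differ from level to level?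

Now the height. Here, energies are given in electronic energy at B3LYP-D3(BJ)/def2-SVP in the gas phase, unless something else is named, and a barrier is counted from the minimum at the reactant end of the path. The calculation finds a barrier in electronic energy above the minimum at the reactant end of the path at B3LYP-D3(BJ)/def2-SVP in the gas phase that comes to 78.6 kcal/mol. The step as a whole comes out with a reaction energy of 40.4 kcal/mol in electronic energy between the minima at the two ends of the path at B3LYP-D3(BJ)/def2-SVP in the gas phase.

The next level keeps the basis set. What does B3LYP/def2-SVP give for the same step? On those geometries it yields a barrier in electronic energy above the minimum at the reactant end of the path at B3LYP/def2-SVP//B3LYP-D3(BJ)/def2-SVP in the gas phase that comes to 80.0 kcal/mol. For the step as a whole it has a reaction energy of 39.7 kcal/mol in electronic energy between the minima at the two ends of the path at B3LYP/def2-SVP//B3LYP-D3(BJ)/def2-SVP in the gas phase. How far apart do the two barriers stand? Set against B3LYP-D3(BJ)/def2-SVP, B3LYP/def2-SVP//B3LYP-D3(BJ)/def2-SVP raises the barrier, counted from the minimum at the reactant end of the path, by 1.5 kcal/mol, both in electronic energy in the gas phase.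

The basis set changes with the remaining two levels. What does M06-2X/def2-TZVP give? On the same geometries it yields a barrier in electronic energy above the minimum at the reactant end of the path at M06-2X/def2-TZVP//B3LYP-D3(BJ)/def2-SVP in the gas phase that comes to 88.8 kcal/mol. For the step as a whole it has a reaction energy of 44.8 kcal/mol in electronic energy between the minima at the two ends of the path at M06-2X/def2-TZVP//B3LYP-D3(BJ)/def2-SVP in the gas phase. The shift comes next: set against B3LYP-D3(BJ)/def2-SVP, M06-2X/def2-TZVP//B3LYP-D3(BJ)/def2-SVP raises the barrier, counted from the minimum at the reactant end of the path, by 10.2 kcal/mol, both in electronic energy in the gas phase.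

One level remains, ωB97M-V/def2-TZVP, and what does it give? On those geometries it yields a barrier in electronic energy above the minimum at the reactant end of the path at ωB97M-V/def2-TZVP//B3LYP-D3(BJ)/def2-SVP in the gas phase that comes to 88.5 kcal/mol. For the step as a whole it has a reaction energy of 45.2 kcal/mol in electronic energy between the minima at the two ends of the path at ωB97M-V/def2-TZVP//B3LYP-D3(BJ)/def2-SVP in the gas phase. The last shift closes the series: set against B3LYP-D3(BJ)/def2-SVP, ωB97M-V/def2-TZVP//B3LYP-D3(BJ)/def2-SVP raises the barrier, counted from the minimum at the reactant end of the path, by 10.0 kcal/mol, both in electronic energy in the gas phase.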